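Two small molecules meet in this case, and a good deal can be read from them before any energy is considered. In `[Cl:6][C:4][Cl:8]` the carbon C4 carries the two chlorine atoms Cl6 and Cl8. In `CCOC(=O)C[C:5]#[CH:9]` the triple bond runs between C5 and C9. C9 is the terminal carbon and bears one hydrogen. C5 bears a methylene group, and that methylene links to the carbonyl carbon of an ethyl ester. The ester group thus stands one carbon away from the triple bond. The reaction as drawn is `[Cl:6][C:4][Cl:8].CCOC(=O)C[C:5]#[CH:9]>>CCOC(=O)C[C:5]1=[CH:9][C@:4]1([Cl:6])[Cl:8]`. The step drawn here, read from left to right, is an addition of a singlet carbene to an alkyne (a cyclopropene forms).

Comparing the two sides of the drawing fixes the bonds in question. C4-C5 and C4-C9 are the two bonds that form. C9-C5, a triple bond on the left, stands as a double bond on the right. The drawn product holds a three-membered ring with both chlorine atoms on one ring carbon, and the methylene group that leads to the ester stays attached to a carbon of the ring's double bond.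

From these structures a forecaster expected both new bonds to form in a single concerted stage. The forecaster pictured the carbene with an empty orbital that would accept electron density from the pi bond. The forecaster reasoned that the two alkyne carbons would differ. It reasoned that the alkyl substituent on C5 would help that carbon carry a developing positive charge. The electrophilic carbene should then bond to the less substituted C9 sooner, so C4-C9 was expected to change before C4-C5. The forecaster thought that chlorine lone-pair donation into the empty orbital would raise the barrier. It reasoned that an alkyne would react less readily than an alkene. The forecaster concluded that strong exothermicity should place the transition state early and keep the barrier in check.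

The path can now be followed from the reactant end. As a convention, barriers are counted from the complex of the two partners; unless something else is named they are given in electronic energy, in the gas phase, at B3LYP-D3(BJ)/def2-SVP. For the bonds, bond orders are Wiberg bond orders in the IAO basis.

What there is to look at in the molecule is the pair of distances from C4 to the two alkyne carbons. In the calculation, at 3% of the stretch of the path in which the bonds change the electronic energy at B3LYP-D3(BJ)/def2-SVP in the gas phase is 1.4 kcal/mol above the complex of the two partners, with C4-C9 at 2.86 Å (bond order 0.09), C4-C5 at 2.58 Å (0.07).

The next thing to look at is the top of the climb, and the same pair of distances there. The transition state lies at 32% of the stretch of the path in which the bonds change. At 32% of the stretch of the path in which the bonds change the electronic energy at B3LYP-D3(BJ)/def2-SVP in the gas phase is 4.1 kcal/mol above the complex of the two partners, with C4-C9 at 2.57 Å (bond order 0.29), C4-C5 at 2.09 Å (0.32).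

The point at 32% of that stretch is not the path's end: its energy stands 71.1 kcal/mol above the minimum at the product end of the path. The step has a reaction energy in electronic energy between the minima at the two ends of the path at B3LYP-D3(BJ)/def2-SVP in the gas phase that comes to -67.0 kcal/mol.

How high is the climb to the transition state? The calculation assigns the step a barrier in electronic energy above the complex of the two partners at B3LYP-D3(BJ)/def2-SVP in the gas phase that comes to 4.1 kcal/mol. Beside it stands a barrier in electronic energy above the complex of the two partners at ωB97M-V/def2-TZVP//B3LYP-D3(BJ)/def2-SVP in the gas phase that comes to 8.1 kcal/mol. On the height of the climb, the blind forecast of 10.0 kcal/mol for the barrier in electronic energy above the complex of the two partners at B3LYP-D3(BJ)/def2-SVP in the gas phase came out 5.9 kcal/mol too high.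

How do the two new bonds compare at this saddle point? C4-C5 and C4-C9 are about equally far along at the transition state. And along the stretch as a whole, do they change together or one after the other? C4-C5 is half changed at 42% of the stretch of the path in which the bonds change, and C4-C9 is half changed at 47% of that stretch. As to the sequence, the blind forecast that C4-C9 would change before C4-C5 along the path stays open: the calculation does not settle it.

Turning to the place of the saddle point on the path, the forecast that the transition state would be early holds: judged by how far the bond changes have come, the transition state is early. The forecast that the path would run in one stage holds: the path runs in one stage.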